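Look at the reactant, `C[C:8](C)([CH:9]=O)[C@@H:4](O)[CH:2]=O`, and read off what sits where. C8 is a quaternary carbon: it carries two methyl groups, the formyl carbon C9 and the carbinol carbon C4. C4 bears a hydroxyl group and a second formyl carbon, C2. The products are the enol `C[C:8](C)=[CH:4]O` and the dialdehyde `O=[CH:9][CH:2]=O`. What has to happen to the bonds? C8-C9 breaks. C4-C2 breaks. C9-C2 forms, so the two formyl carbons end up joined to each other. C8-C4 rises to a double bond. The hydroxyl hydrogen stays on its oxygen on both sides of the arrow. At the transition state the reacting atoms C8, C9, C2 and C4 form a ring of four atoms.

What would you say from the structures alone? A forecaster who saw no number tried it. The forecaster reasoned that a four-membered exchange of carbon-carbon bonds in a neutral molecule would cost a great deal of energy, since two carbon-carbon bonds should have to be weakened before the products pay anything back. It thought the methyl groups on C8 and the aldehyde at C2 would help only slightly. The forecaster assumed that the step would be endothermic, so the transition state should be late. The forecaster pictured the migrating formyl carbon bridging C8 and C2, so C9-C2 would change before C4-C2. From that bridged region it expected a path in two stages around one transition state.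

Now walk the path from the reactant end. Two conventions come in here, each said once. For the energies, barriers are counted from the minimum at the reactant end of the path; unless something else is named they are given in electronic energy, in the gas phase, at B3LYP-D3(BJ)/def2-SVP. For the bonds, the charges are IAO charges and the bond orders are of Wiberg's kind, in the IAO basis.

Where do the four ring atoms stand at the start of the stretch? Keep your eye on the gap between the two formyl carbons and on the two bonds that must go: at 2% of the stretch of the path in which the bonds change the electronic energy at B3LYP-D3(BJ)/def2-SVP in the gas phase is 24.4 kcal/mol above the minimum at the reactant end of the path, with C9-C2 at 2.32 Å (bond order 0.05), C8-C9 at 1.68 Å (0.86), C4-C2 at 1.49 Å (0.98).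

What should you look at next? Watch the same three bonds at the top of the profile, where the calculation finds that at 57% of that stretch the energy is 64.7 kcal/mol, with C9-C2 at 1.79 Å (bond order 0.58), C8-C9 at 2.26 Å (0.21), C4-C2 at 1.62 Å (0.77).

How high is that top as a barrier? The path's own level gives a 64.7 kcal/mol barrier in electronic energy above the minimum at the reactant end of the path at B3LYP-D3(BJ)/def2-SVP in the gas phase. A single point on the same geometry gives a 68.8 kcal/mol barrier in electronic energy above the minimum at the reactant end of the path at ωB97M-V/def2-TZVP//B3LYP-D3(BJ)/def2-SVP in the gas phase. On the height, the blind forecast of 58.0 kcal/mol for the barrier in electronic energy above the minimum at the reactant end of the path at B3LYP-D3(BJ)/def2-SVP in the gas phase came out 6.7 kcal/mol too low.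

Which of the two breaking bonds goes ahead of the other? In the computed path, along the path C4-C2 lags behind C8-C9. And the new bond against C4-C2? Concerning that sequence, the blind forecast that C9-C2 would change before C4-C2 along the path holds: along the path C9-C2 changes before C4-C2.

Where on the path does the saddle point lie? The forecast that the transition state would be late does not hold: judged by how far the bond changes have come, the transition state is central.

One question is left, the shape of the path as a whole. As to that shape, the forecast that the path would run in two stages does not hold: along the path the bonds change in one stage.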